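The nitrile oxide `Fc1cccc([C:4]#[N+:6][O-:8])c1` carries a meta-fluorophenyl ring on its carbon C4. C4 is triple-bonded to N6, which bears the formal positive charge, and N6 is bonded to O8, which bears the formal negative charge. The partner `FC(F)(F)[C:7]#[CH:1]` is a terminal alkyne: C7 carries the trifluoromethyl group, and C1 carries a hydrogen. Two ends of the dipole meet two ends of the alkyne, and two pairings exist. In the substituted carbon at carbon path, `Fc1cccc([C:4]#[N+:6][O-:8])c1.FC(F)(F)[C:7]#[CH:1]>>Fc1cccc(-[c:4]2[n:6][o:8][cH:1][c:7]2C(F)(F)F)c1`, C4-C7 and O8-C1 form. In the substituted carbon at oxygen path, `Fc1cccc([C:4]#[N+:6][O-:8])c1.FC(F)(F)[C:7]#[CH:1]>>Fc1cccc(-[c:4]2[n:6][o:8][c:7](C(F)(F)F)[cH:1]2)c1`, C4-C1 and O8-C7 form. Each pairing closes a five-membered isoxazole ring that contains C4, N6, O8, C1 and C7. The aryl ring stays on C4 in both products. The trifluoromethyl-bearing C7 is bonded to C4 in the product of the substituted carbon at carbon path and to O8 in the product of the substituted carbon at oxygen path.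

From these structures the forecaster reasoned that C4 would be the more reactive end of the dipole. The forecaster reasoned that the bond at C4 would form ahead of the bond at oxygen. The alkyne carbon joined to C4 would then have to bend while it carried its substituent. The forecaster argued that the trifluoromethyl group on that carbon would be forced toward the aryl ring and would add to the distortion cost. The group on C7 next to O8 should meet a longer bond and a small penalty. The trifluoromethyl group should also leave the larger empty-orbital lobe on C1, and that lobe would seem to pair C1 with O8. The forecaster judged that the orbitals at C4 would outweigh this pairing. The forecaster expected that the substituted carbon at oxygen path would have the lower barrier, and the forecaster guessed a size for the gap.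

What follows is electronic energy at ωB97M-V/def2-TZVP on geometries from B3LYP-D3(BJ)/def2-SVP in the gas phase, with each barrier counted from the separated molecules, wherever nothing else is named. The blind forecast that the substituted carbon at oxygen path would have the lower barrier does not hold: the barrier in electronic energy above the separated molecules at ωB97M-V/def2-TZVP//B3LYP-D3(BJ)/def2-SVP in the gas phase on the substituted carbon at carbon path, 11.0 kcal/mol, is lower than that on the substituted carbon at oxygen path, 12.8 kcal/mol. On the size of the gap, the blind forecast of 2.5 kcal/mol for the gap by which the substituted carbon at oxygen path would lie below the other, both barriers taken in electronic energy above the separated molecules at ωB97M-V/def2-TZVP//B3LYP-D3(BJ)/def2-SVP in the gas phase, came out 4.3 kcal/mol too large.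

The two transition states come next. In each, the reacting atoms form a ring of five atoms, and the bonds to ask about are the two new ones of that path. The bond orders are of Wiberg's kind, in the IAO basis, at B3LYP-D3(BJ)/def2-SVP. The optimised saddle point of the first pairing shows C4-C7 at 2.28 Å and O8-C1 at 2.20 Å at the transition state of the substituted carbon at carbon path. In the same structure, C4-C7 stands at 20% of its change in bond order, and O8-C1 stands at 20% of its change in bond order. O8-C1 and C4-C7 are about equally far along at the transition state of the substituted carbon at carbon path. The second pairing has its own saddle point, with C4-C1 at 2.23 Å and O8-C7 at 2.30 Å at the transition state of the substituted carbon at oxygen path. There, C4-C1 stands at 21% of its change in bond order, and O8-C7 stands at 16% of its change in bond order. The transition state is early in both paths.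

Set side by side, the two computed barriers give a plain comparison: the barrier in electronic energy above the separated molecules at ωB97M-V/def2-TZVP//B3LYP-D3(BJ)/def2-SVP in the gas phase of the substituted carbon at carbon path lies 1.8 kcal/mol below that of the substituted carbon at oxygen path. The substituted carbon at carbon path is favoured over the substituted carbon at oxygen path, of the paths computed. The barrier in electronic energy above the separated molecules at B3LYP-D3(BJ)/def2-SVP in the gas phase on the substituted carbon at oxygen path, 9.0 kcal/mol, is higher than that on the substituted carbon at carbon path, 7.2 kcal/mol. Now the two products. The reaction energy in electronic energy between the separate, relaxed molecules of the two sides at ωB97M-V/def2-TZVP//B3LYP-D3(BJ)/def2-SVP in the gas phase on the substituted carbon at carbon path, -88.8 kcal/mol, is lower than that on the substituted carbon at oxygen path, -86.9 kcal/mol.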